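`COC[C:5]#[N+:1][CH2-:4].C[C:3](C)=[N:2]C(F)(F)F`

Two bonds have to be made in this step, C5-C3 and C4-N2, and you can read them straight from the drawing: `COC[C:5]#[N+:1][CH2-:4].C[C:3](C)=[N:2]C(F)(F)F>>COC[C:5]1=[N:1][CH2:4][N:2](C(F)(F)F)[C:3]1(C)C`. As drawn, from left to right, this step is a 1,3-dipolar cycloaddition of a nitrile ylide to an imine. Partner A is `[CH2-:4][N+:1]#[C:5]COC`, which bears N1, C4 and C5, and partner B is `C[C:3](C)=[N:2]C(F)(F)F`, which bears N2 and C3. No bond is drawn as breaking, though C3-N2 drops to a single bond and C5-N1 drops to a double bond. The product is a five-membered ring.

What sits on the reacting atoms? C5 carries a methoxymethyl group, and C4 is a methylene end. On the other molecule, C3 carries two methyl groups and N2 carries the trifluoromethyl group. Now you have some questions to put. Do the two new bonds form in one stage or in two? Which partner gives electrons? What does it cost to bend each partner into shape? And how high is the climb?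

Let us go to the transition state. The charges are IAO charges and the bond orders are of Wiberg's kind, in the IAO basis, at B3LYP-D3(BJ)/def2-SVP. The optimised structure has 2.13 Å for C5-C3 and 2.62 Å for C4-N2 at the transition state. Compare that with C5-C3 measuring 1.53 Å at the product end of the path and C4-N2 measuring 1.47 Å. Which bond has come further? The bond order of C5-C3 at the transition state, 0.36, is larger than that of C4-N2, 0.15. Put as progress, C5-C3 has made 38% of its change in bond order at the transition state, and C4-N2 has made 15% of its change in bond order. Along the path C4-N2 lags behind C5-C3, and along the path the bonds change in one stage. Where does this point lie between reactant and product? The transition state is early, and on average the two forming bonds stand at 27% of their change in bond order at the transition state.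

What does the motion across this point look like? The calculation finds a single imaginary frequency of 225i cm-1. C5-C3 makes up 47% of the stretching of the two forming bonds in the imaginary mode, and C4-N2 makes up 53% of the stretching of the two forming bonds in the imaginary mode.

Which way do the electrons go? Partner A has given up 0.29 e of charge at the transition state, and partner B has taken up 0.29 e of charge at the transition state. Now look at the orbitals. The gap from the HOMO of partner B to the LUMO of partner A at B3LYP-D3(BJ)/def2-SVP, 7.5 eV, is larger than the gap from the HOMO of partner A to the LUMO of partner B at B3LYP-D3(BJ)/def2-SVP, 4.3 eV.

So how high is the climb? The level is ωB97M-V/def2-TZVP//B3LYP-D3(BJ)/def2-SVP in the gas phase, the energies are given in electronic energy and a barrier is counted from the separated molecules, unless something else is named. For this step you get a 1.1 kcal/mol barrier in electronic energy above the separated molecules at ωB97M-V/def2-TZVP//B3LYP-D3(BJ)/def2-SVP in the gas phase. The second way of counting gives a 9.0 kcal/mol barrier in electronic energy above the complex of the two partners at ωB97M-V/def2-TZVP//B3LYP-D3(BJ)/def2-SVP in the gas phase.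

And the cost of bending? The electronic distortion energy of partner A at B3LYP-D3(BJ)/def2-SVP in the gas phase, 8.5 kcal/mol, is smaller than that of partner B, 10.4 kcal/mol. Against that cost stands an electronic interaction energy of -21.1 kcal/mol between the two distorted partners at the transition state at B3LYP-D3(BJ)/def2-SVP in the gas phase.

Where does the step end, once the ring has closed? The calculation arrives at a -67.2 kcal/mol reaction energy in electronic energy between the separate, relaxed molecules of the two sides at ωB97M-V/def2-TZVP//B3LYP-D3(BJ)/def2-SVP in the gas phase.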